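The carbon and oxygen whose bonds change carry their labels in the reaction as drawn: `C[C@]1(CO)[O:4][CH2:5]1>>C[C@]1(CO)[O+:4]=[C-:5]1.[H][H]`. H5a-H5b forms, C5-H5a and C5-H5b break, and C5-O4 rises to a double bond. What is called its class here: steps of two public data sets, computed anew, whose bonds form, break and change in order between the same elements and in the same pattern as this one's.

What is the reactant? It is an epoxide, `C[C@@]1(CO)[CH2:5][O:4]1`, with a three-membered ring of O4, C5 and one unlabelled carbon. That unlabelled ring carbon is a stereocentre and carries a methyl group and a hydroxymethyl group. The atoms of these two groups bear no labels, and their bonds are the same on both sides of the reaction as drawn.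

What sits at the named atoms? O4 is bonded to C5 and to the unlabelled ring carbon and carries nothing else. C5 is a methylene carbon, bonded to O4 and to the unlabelled ring carbon, and H5b and H5a are its two hydrogens.

Where do the hydrogens of the new molecule come from? Both come from C5, one carbon of the ring. The hydroxyl hydrogen and the methyl hydrogens stay where they are drawn. One molecule goes in and two come out, and the smaller of them is dihydrogen, `[H][H]`.

What shape do the reacting atoms take at the saddle point? C5, H5b and H5a form a ring of three there, and O4 stands outside that ring.

What is new in the other product, `C[C@@]1(CO)[C-:5]=[O+:4]1`? O4 and C5 are now joined by a double bond within the ring. C5 bears no hydrogen and a formal negative charge, and O4 bears a formal positive charge.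

Electronic energies in the gas phase, barriers from the minimum at the reactant end of the path; both levels on geometries from B3LYP-D3(BJ)/def2-SVP. This step's barrier reads 94.6 kcal/mol at B3LYP/def2-SVP and 94.0 kcal/mol at B3LYP-D3(BJ)/def2-SVP, a move by -0.6 kcal/mol. That move has a median of -0.7 kcal/mol in its class (75 steps computed alike) and runs from -0.9 kcal/mol to -0.5 kcal/mol in eight of ten: this step lies inside that span. For a next step of this class computed alike: add the class's median to the barrier at B3LYP/def2-SVP and allow for 0.2 kcal/mol: in eight of ten or more of these steps the sum lay that near the barrier at B3LYP-D3(BJ)/def2-SVP. This step's own sum, 93.9 kcal/mol, misses its barrier at B3LYP-D3(BJ)/def2-SVP by 0.1 kcal/mol: within the allowance; taken as it is, the barrier at B3LYP/def2-SVP misses that at B3LYP-D3(BJ)/def2-SVP by 0.6 kcal/mol; this step is one of the 75 steps counted.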